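`N[C:4](C[CH2:8]CO)=[O:9]`

Which of the bonds C4-C8, O9-H8, C8-H8 and C4-O9 have to be made or broken in `N[C:4](C[CH2:8]CO)=[O:9]>>N[C@:4]1([OH:9])C[C@H:8]1CO`, and what does each reacting atom bear in the product? In this step a carbon-carbon bond forms, a hydrogen-oxygen bond forms, a carbon-hydrogen bond breaks and a carbon-oxygen double bond becomes a single bond; the steps of its class, steps that start from one molecule, taken from two public data sets and computed anew, all share this pattern of bonds between the same elements. The sorting looks at the changing bonds and at which of them share an atom, at nothing beyond in the molecule; the members hold up to 10 non-hydrogen atoms.

The reactant `N[C:4](=[O:9])C[CH2:8]CO` is an open-chain primary amide with a hydroxyl group at the other end of its chain, drawn with no ring and no stereocentre. C4 is the carbonyl carbon of the amide: it carries O9 by a double bond, an amino group, and a methylene group that links it to C8. C8 is itself a methylene carbon of the chain; it bears H8, a second hydrogen and a hydroxymethyl group. In the reactant C4 and C8 share no bond, O9 bears no hydrogen, and H8 is bonded to C8 alone.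

The answer to the question is as follows. C8-H8 breaks, C4-C8 forms, O9-H8 forms, and C4-O9 drops to a single bond, all in the same step. At the saddle point C4, C8, H8 and O9 form a ring of four atoms.

The product `N[C@:4]1([OH:9])C[C@H:8]1CO` is a cyclopropane, with a ring of three carbon atoms closed by the new bond. C4 now bears a hydroxyl group and the amino group, C8 one hydrogen and the hydroxymethyl group, and both are drawn as stereocentres.

B3LYP-D3(BJ)/def2-SVP for energies, geometries and harmonic frequencies alike, an ideal gas at 298.15 K and 1 atm; in this class one molecule passes through the saddle point, and barriers count from the minimum at the reactant end of the path. From electronic to Gibbs free energy a barrier adds three changes: zero-point energy, thermal enthalpy, and entropy times minus the temperature. This step's barrier goes from 79.4 kcal/mol in electronic energy to 78.4 kcal/mol in free energy: by -1.0 kcal/mol. Counted over 96 of the class's steps, the correction has a median of -2.3 kcal/mol; the middle four fifths reach from -3.3 kcal/mol to -1.1 kcal/mol; the step told here lies over that range. On a further step of the class take 2.3 kcal/mol off the electronic barrier and keep a margin of 1.2 kcal/mol: that held in at least four of five counted steps. What the median correction gives here, 77.1 kcal/mol, misses the computed 78.4 kcal/mol by 1.3 kcal/mol: outside the margin.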